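`C=C[C:5](C)=[C:9]=O.C1[CH:7]=[CH:6]1`

On seeing the structures, the forecaster thought of a four-membered ring closing between a cumulated carbonyl compound and a ring alkene. The forecaster reasoned that C9 would be the electrophilic site. It reasoned that C5 should be content to wait, since the vinyl group next to it could spread out the charge developing there. The bond to C9 was therefore expected to be partly made at the saddle point, and the bond to C5 was expected to be still long. For the height of the climb, the forecaster argued that the ring alkene should react more readily than an ordinary one, and it reasoned that the vinyl group should help as well. As to the place of the saddle point on the path, the forecaster judged that one bond mostly made and one scarcely started should put it midway.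

What has to be settled before any number is who is who: partner A is `C=C[C:5](C)=[C:9]=O`, which bears C5 and C9, and partner B is `[CH:6]1=[CH:7]C1`, which bears C6 and C7. The drawn structures tell the rest of the bookkeeping. C5-C6 forms and C9-C7 forms, so a four-membered ring closes onto the three-membered ring that partner B brings along. C5-C9 drops to a single bond, and C7-C6 drops to a single bond.

How long is the contact at the carbonyl carbon when the energy peaks? The optimised saddle point has C9-C7 measuring 1.92 Å at the transition state. On that distance, the forecast of 2.05 Å for C9-C7 is 0.13 Å longer than the calculated value and counts as a hit. And the other contact, at the carbon that bears the methyl and vinyl groups? There the same geometry shows C5-C6 measuring 2.94 Å. The forecast of 2.62 Å for C5-C6 is 0.32 Å shorter than the calculated value.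

Lengths alone do not say what share of each bond exists, and a count of bonding needs a definition: the bond orders are of Wiberg's kind, in the IAO basis and the charges are IAO charges, at B3LYP-D3(BJ)/def2-SVP. By that count, the bond order of C9-C7 at the transition state, 0.41, is larger than that of C5-C6, 0.09. The two bonds that give up order can be asked the same question; the calculation finds a C5-C9 bond order of 1.44 at the transition state and a C7-C6 bond order of 1.49. Does charge pass between the molecules on the way up? In the computed charges, partner A has taken up 0.23 e of charge at the transition state. How far along is the whole event, then? As a single figure, on average the two forming bonds stand at 25% of their change in bond order at the transition state. Regarding the place of the saddle point on the path, the blind forecast that the transition state would be central does not hold: the transition state is early.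

What remains is the height, and a height means nothing until its convention is fixed: energies are given in electronic energy at ωB97M-V/def2-TZVP//B3LYP-D3(BJ)/def2-SVP in the gas phase, unless something else is named, and a barrier is counted from the complex of the two partners. What does each molecule pay to reach its shape at the saddle point? For the split of the cost, the 26.8 kcal/mol of electronic energy to distort partner A, the 4.7 kcal/mol of electronic energy to distort partner B and the electronic interaction energy of -15.4 kcal/mol between them add up to the barrier of 16.1 kcal/mol in electronic energy above the separated molecules at B3LYP-D3(BJ)/def2-SVP in the gas phase. That figure has its own starting point. Counted in the convention just fixed, the climb comes out as a barrier of 22.2 kcal/mol in electronic energy above the complex of the two partners at ωB97M-V/def2-TZVP//B3LYP-D3(BJ)/def2-SVP in the gas phase. Set against this number, the blind forecast of 17.0 kcal/mol for the barrier in electronic energy above the complex of the two partners at ωB97M-V/def2-TZVP//B3LYP-D3(BJ)/def2-SVP in the gas phase lies 5.2 kcal/mol under the calculated value.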